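Here is the reaction as drawn, `C[N+:4](=[CH2:8])[N-:2]C(=O)C(F)(F)F.COC(=O)O[CH:3]=[CH2:7]>>COC(=O)O[C@@H:3]1[CH2:8][N:4](C)[N:2](C(=O)C(F)(F)F)[CH2:7]1`, and you start with the groups on and next to its reacting atoms. As drawn, from left to right, this step is a 1,3-dipolar cycloaddition of an azomethine imine to an alkene. What do you find on the azomethine imine? Its middle atom N4 carries the formal positive charge and a methyl group, and it is double-bonded to C8, a methylene end. Its other end, N2, is joined to N4, carries the formal negative charge and bears a trifluoroacetyl group through the carbonyl carbon. That carbonyl carbon has a trifluoromethyl group as its other neighbour. And the alkene? C3 bears one hydrogen and the oxygen of a methoxycarbonyloxy group, while C7 is a methylene end with no substituent. You now have two different ends on each partner: a carbon and a nitrogen on the azomethine imine, a substituted and an unsubstituted carbon on the alkene. How are they paired in the drawing? Two bonds form: C8-C3 joins the methylene end of the azomethine imine to the substituted alkene carbon, and N2-C7 joins the acylated nitrogen to the unsubstituted one. C8-N4 drops to a single bond, and C3-C7 drops to a single bond as well. What becomes of the formal charges? N4 and N2 are both drawn neutral in the product. What is new there is a five-membered ring with its two nitrogens side by side, and C3 is now a stereocentre bearing its hydrogen, the methoxycarbonyloxy group, C7 and C8. Barriers from the separated molecules, in electronic energy, in the gas phase, on geometries optimised at B3LYP-D3(BJ)/def2-SVP. -0.7 kcal/mol: by so much this step's barrier moves from M06-2X/def2-TZVP, 12.2 kcal/mol, to ωB97M-V/def2-TZVP, 11.5 kcal/mol. The median move among 339 steps of its class computed alike is -0.7 kcal/mol; eight of ten of those steps lie between -1.2 kcal/mol and -0.1 kcal/mol: this step lies inside that span. For a next step computed alike, put the ωB97M-V/def2-TZVP barrier at the M06-2X/def2-TZVP barrier plus the class's median, allowance 0.6 kcal/mol: of the steps counted, eight of ten or more bear that out. By themselves this step's two barriers differ by 0.7 kcal/mol; once the median is added the distance is 0.0 kcal/mol (the sum: 11.5 kcal/mol): within the allowance. This step is itself among the 339 steps counted.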